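Question: how high is the barrier of the step below, and how far does that number depend on the level of theory?

As drawn, the step is `COC(=O)[C:4]1=[CH:1][CH:7]=[CH:8]C1.CCC[CH:2]=[O:9]>>CCC[C@@H:2]1[C@:4]2(C(=O)OC)C[C@@H:8]([CH:7]=[CH:1]2)[O:9]1`, with the ester group on C4 and the propyl chain on C2. C4 and C8 are the two ends of the diene in the five-membered ring, and C2 and O9 are the two atoms of the carbonyl group. Two bonds form, C4-C2 and C8-O9. C2-O9 drops to a single bond, as do C4-C1 and C7-C8, and C1-C7 rises to a double bond. As drawn, from left to right, this step is a hetero-Diels-Alder reaction of a diene with a heterodienophile.

The forecaster reasoned that the ester group would withdraw electron density from the diene. It reasoned that the aldehyde would be an electron-poor partner as well, so that the orbital gap would be wide. The forecaster argued that C4 would end as a quaternary bridgehead and that the propyl chain on C2 would add to the cost. From these structures one would expect a barrier above that of an ordinary all-carbon partner.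

For the reaction energy, the forecaster reasoned that the strong carbonyl double bond would be traded for two new single bonds while the diene would lose one double bond. It expected a smaller net gain than in an all-carbon case. It thought the bicyclic product would cost energy as well, and that the ester would lose conjugation. The forecaster concluded that the step would run downhill.

For the height of the barrier, unless something else is named, an energy here is an electronic energy at ωB97M-V/def2-TZVP on geometries from B3LYP-D3(BJ)/def2-SVP in the gas phase and a barrier is counted from the separated molecules. The path computed for this step runs through the exo saddle point. The calculation gives a barrier of 22.3 kcal/mol in electronic energy above the separated molecules at ωB97M-V/def2-TZVP//B3LYP-D3(BJ)/def2-SVP in the gas phase. The blind forecast of 27.0 kcal/mol for the barrier in electronic energy above the separated molecules at ωB97M-V/def2-TZVP//B3LYP-D3(BJ)/def2-SVP in the gas phase turned out 4.7 kcal/mol too high.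

Keeping the structures of the saddle point and of the minima on both sides as B3LYP-D3(BJ)/def2-SVP gave them, the barrier in electronic energy above the separated molecules in the gas phase is 19.5 kcal/mol at B3LYP-D3(BJ)/def2-SVP, 18.7 kcal/mol at B3LYP-D3(BJ)/6-31G(d), 19.4 kcal/mol at M06-2X/6-31G(d), 19.9 kcal/mol at PBE0-D3(BJ)/def2-TZVP and 22.3 kcal/mol at ωB97M-V/def2-TZVP. Taken level by level, with B3LYP-D3(BJ)/def2-SVP as the reference, B3LYP-D3(BJ)/6-31G(d)//B3LYP-D3(BJ)/def2-SVP moves the barrier, counted from the separated molecules, by no more than 0.8 kcal/mol, in electronic energy in the gas phase: the two values count as about the same. Next, with B3LYP-D3(BJ)/def2-SVP as the reference, M06-2X/6-31G(d)//B3LYP-D3(BJ)/def2-SVP moves the barrier, counted from the separated molecules, by no more than 0.1 kcal/mol, in electronic energy in the gas phase: the two values count as about the same. Then, with B3LYP-D3(BJ)/def2-SVP as the reference, PBE0-D3(BJ)/def2-TZVP//B3LYP-D3(BJ)/def2-SVP moves the barrier, counted from the separated molecules, by no more than 0.4 kcal/mol, in electronic energy in the gas phase: the two values count as about the same.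

The step leads to a reaction energy of -8.0 kcal/mol in electronic energy between the separate, relaxed molecules of the two sides at ωB97M-V/def2-TZVP//B3LYP-D3(BJ)/def2-SVP in the gas phase. The blind forecast of -14.0 kcal/mol for the reaction energy in electronic energy between the separate, relaxed molecules of the two sides at ωB97M-V/def2-TZVP//B3LYP-D3(BJ)/def2-SVP in the gas phase turned out 6.0 kcal/mol too low. The path spans a reaction energy of -2.5 kcal/mol in electronic energy between the minima at the two ends of the path at ωB97M-V/def2-TZVP//B3LYP-D3(BJ)/def2-SVP in the gas phase. The same minima show a reaction energy of 3.0 kcal/mol in electronic energy between the minima at the two ends of the path at B3LYP-D3(BJ)/def2-SVP in the gas phase.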